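`c1coc(C/[C:8](=[O+:3]/[O-:7])[CH2:9]c2ccco2)c1>>c1coc(C/[C:8]([O:3][OH:7])=[CH:9]/c2ccco2)c1`

`CC/[C:8]([CH2:9]C)=[O+:3]/[O-:7]>>CC/[C:8](=[CH:9]/C)[O:3][OH:7]`

Each of the two reactions drawn here, read from left to right, is a 1,4-shift of a hydrogen from the syn alkyl group of a carbonyl oxide to its end oxygen.

Both reactions share one reacting core. C8 is double-bonded to O3, which bears a formal positive charge; O3 is joined to the end oxygen O7, which bears a formal negative charge; and C8 is also bonded to C9, a methylene carbon that holds H9. The reactant of the 2-furyl member carries two identical arms on C8, each a methylene bearing a 2-furyl group, and the reactant of the methyl member carries two ethyl arms. That 2-furyl group is a five-membered ring of four carbons and one oxygen, joined through a carbon next to the ring oxygen. In both members H9-O7 forms and H9-C9 breaks; in the same step, as drawn, C9-C8 rises to a double bond and C8-O3 drops to a single bond. The group that differs from one member to the other, 2-furyl or methyl, sits directly on C9, an atom of the bond that breaks. The second arm on C8 stands unchanged in each drawing and holds none of the bonds that form or break. Each product is a neutral alkene with C8 double-bonded to C9, and C8 now bears a chain running through O3 and O7 to H9. On C9 each product keeps the group of its member, alongside one remaining hydrogen.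

No lower barrier is named where the two lie within 1.0 kcal/mol; electronic energy and the level B3LYP-D3(BJ)/def2-SVP hold for every barrier here; no structure is optimised anew in the solvent model: the geometries are the gas-phase ones; a barrier means, for both members, the height above the reactant at its lowest located minimum. The barriers in the gas phase are 20.0 kcal/mol for the 2-furyl member and 18.8 kcal/mol for the methyl member: the methyl member has the lower one, by 1.2 kcal/mol. For the 2-furyl member the barrier in a conductor-like polarizable continuum model of acetonitrile is 22.0 kcal/mol, for the methyl member it is 22.6 kcal/mol, a gap of 0.6 kcal/mol: too close to call. From the gas phase to the conductor-like model of acetonitrile the 2-furyl member's barrier moves by +2.0 kcal/mol and the methyl member's by +3.8 kcal/mol; the gap between the two, counted as the methyl member's barrier less the 2-furyl member's, changes from -1.2 kcal/mol to +0.6 kcal/mol, by 1.8 kcal/mol. Among 82 counted pairs that 38 reactions of the class form, by size, the median move is 2.2 kcal/mol for a barrier and 0.9 kcal/mol for a gap, and eight gaps of ten move by 1.9 kcal/mol or less; counted over the 54 pairs whose gap is called in the gas phase: the same order in the conductor-like model of acetonitrile in 46, the other order in 1, too close to call in 7; this pair is among those counted. For a further pair of this class, the gap in the gas phase carries over to the conductor-like model of acetonitrile as it is, within 1.9 kcal/mol in eight cases of ten; the barriers themselves move at least twice as far: 2.2 kcal/mol in the median against 0.9 kcal/mol; these numbers are on the change of medium alone, not on how true the continuum model is. For this pair the gap's move is 1.8 kcal/mol: within the 1.9 kcal/mol of eight in ten; the order of the two is called in the gas phase and too close to call in the conductor-like model of acetonitrile.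

How often such an estimate holds was counted on some computed cases of the class; for further cases it may hold less often.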